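`N[CH:8]=[O:10].NNC[CH3:3]>>NNC[CH2:3][CH:8](N)[OH:10]` is the first reaction, and `C[CH:6]=[CH2:2].[H]/N=[C:9](/N)[C:7](=O)O>>[H]/N=[C:9](/N)[CH:6](C)[CH2:2][C:7](=O)O` is the second reaction. Adding a carbon-hydrogen bond of ethylhydrazine across the carbonyl of formamide, or pushing propene into the carbon-carbon bond of an amidine acid: which has the higher barrier in electronic energy, and how far apart do the two sit once the barriers are free energies?

I read a pair like this from the drawings, atom by atom, with the pencil on the labels.

The first reaction starts from formamide and ethylhydrazine. Formamide is a carbonyl carbon, C8, carrying an amino group and a hydrogen, with a double bond to the oxygen O10. Ethylhydrazine is a hydrazine unit with an ethyl group on one nitrogen. The named atoms sit at the methyl end of that ethyl group: the carbon C3 and H3, one of its three hydrogens. Now the changes. C3-H3 breaks. C8-C3 forms, and the methyl carbon is tied to the formamide carbon. O10-H3 forms, and the hydrogen taken from carbon sits on oxygen. C8-O10 drops to a single bond. At the transition state the reacting atoms form a ring of four atoms: C3, H3, O10 and C8. The product has a chain of three carbons running out from the hydrazine unit. Its end carbon, C8, bears an amino group, a hydroxyl group and a hydrogen, and C3 is now a methylene. The carbonyl is gone, and a hydroxyl group stands in its place. The nitrogen-nitrogen bond is unchanged on the two sides of the arrow, and the amino group on C8 comes through untouched.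

The second reaction starts from propene and a small acid that carries an amidine group. Propene has its double bond between C6, which bears the methyl group and a hydrogen, and the methylene end C2. In the acid the carboxyl carbon C7 is bonded straight to the amidine carbon C9, which also bears an amino group and a double bond to an imine nitrogen. The drawing shows the hydrogen on that imine nitrogen, and it carries no label. Now the changes. C7-C9 breaks. C6-C9 forms, and the amidine carbon lands on the alkene carbon that bears the methyl group. C2-C7 forms, and the carboxyl carbon lands on the methylene end. C6-C2 drops to a single bond. At the transition state the reacting atoms form a ring of four atoms: C6, C2, C7 and C9. The two alkene carbons of propene have gone in between the two carbons of the old bond. The amidine group and the carboxyl group both come through whole. They were bonded directly at the start, and at the end two carbons stand between them. C6 keeps its methyl group and now bears the amidine carbon, and C2 is still a methylene, now next to the acid.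

Put the two drawings next to each other. In each, two bonds form, one breaks and a double bond drops to a single bond. Each builds carbon-carbon bonds, and each product is an open chain. Every atom on the left of each arrow is still there on the right. The differences are plain on the page. The first reaction opens a carbon-oxygen double bond, the second reaction a carbon-carbon double bond. The bond that breaks in the first reaction is a carbon-hydrogen bond, and in the second reaction it is a carbon-carbon bond. The first reaction moves a hydrogen from carbon to oxygen and makes a new hydroxyl group. The second reaction moves a carboxyl group from one carbon to another. The groups differ too: a hydrazine unit and an amino group in the first reaction, an amidine group and a carboxyl group in the second reaction.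

The bonds to hydrogen are the place to look on the two drawings: one or more of the bonds that form or break in the first reaction end at a hydrogen atom, in the second reaction none does; both start from two molecules and end as one; the two are paired because their electronic barriers lie within 5.0 kcal/mol, their heavy atoms within three, they share no molecule and are not of one class.

All barriers here stand at ωB97M-V/def2-TZVP on geometries from B3LYP-D3(BJ)/def2-SVP in the gas phase; each barrier is counted from the separated molecules. Temperature 298.15 K; zero-point and thermal terms from a frequency calculation at B3LYP-D3(BJ)/def2-SVP.

The barrier of the first reaction, kind by kind, in kcal/mol: 76.1 (electronic energy), 74.7 (with zero-point energy), 74.1 (enthalpy), 86.0 (free energy, harmonic, 1 atm), 84.6 (free energy, low modes after Grimme, 1 M).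

For the second reaction, in kcal/mol: 72.2 in electronic energy, 72.3 with zero-point energy, 71.2 as an enthalpy, 85.6 as a free energy (harmonic, 1 atm), 83.7 as a free energy (low modes after Grimme, 1 M).

From 1 atm to 1 M both free-energy barriers fall by 1.9 kcal/mol at 298.15 K (RT ln 24.46): in each reaction two molecules become one saddle point. What is left of the last step once the standard state is set aside, +0.5 in the first reaction and 0.0 kcal/mol in the second, is the low modes' treatment after Grimme.

The first reaction's barrier is the higher by 3.9 kcal/mol in electronic energy; in free energy (low modes after Grimme, 1 M) no more than 1.0 kcal/mol lies between the two. Zero-point energy changes the first reaction's barrier less the second's by -1.5, the step to enthalpy by +0.5, the step to free energy by -2.5 and the last step by +0.5 kcal/mol: -3.0 kcal/mol in all, from +3.9 kcal/mol in electronic energy to +0.9 kcal/mol in free energy (low modes after Grimme, 1 M); a plus raises the first reaction's barrier against the second's. Of the four steps the step to free energy moves the gap most; among pairs of this kind (a hydrogen at the changing bonds in one reaction alone; both from two molecules to one) chosen as this one is, computed alike, in which one step leads at all, it is that step in 42 of every 100. From enthalpy to free energy (harmonic, 1 atm) the second reaction's barrier shifts by +14.4 and the first reaction's by +11.9 kcal/mol; 2.5 kcal/mol lies between the two steps, and the higher one is the second reaction's. The first reaction's step from enthalpy to free energy (harmonic, 1 atm), +11.9 kcal/mol, by its parts: +10.7 from translation, +5.0 from rotation, -3.8 kcal/mol from vibrations. The second reaction's step from enthalpy to free energy (harmonic, 1 atm), +14.4 kcal/mol, by its parts: +10.8 from translation, +5.9 from rotation, -2.3 kcal/mol from vibrations. The gap between the two steps comes from the vibrations, 1.5 kcal/mol, and, the same way, from the motion of whole molecules (translation and rotation), 1.0 kcal/mol; the larger of the two differences comes from the vibrations in 17 of 100 pairs of this kind in which this step leads. As in 67 of 100 pairs of this kind, the reaction with a hydrogen among the atoms whose bonds form or break has the lower zero-point step; this share is counted over all pairs of the kind, and asks only which zero-point step is the lower.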